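What does the barrier of this step come to in two kinds of calculation, and what do I allow for on a next step of its class?

Start with the drawing, and with what sits on the reacting atoms: `c1cc([C:9](=[O:7])[SiH3:6])ccn1>>c1cc([C:9][O:7][SiH3:6])ccn1`. In the left-hand structure C9 is a carbonyl carbon with three neighbours: O7, joined to it by a double bond, then Si6, and a carbon of a pyridine ring. Si6 carries three hydrogens besides C9, and O7 is bonded to C9 alone. The ring has six members, five carbons and one nitrogen, and four of its carbons carry a hydrogen. The ring carbon bearing C9 has two ring carbons between it and the nitrogen on either way round the ring. The step drawn here, read from left to right, is a 1,2-shift of silicon from carbon to oxygen in an acylsilane.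

Three bonds between the labelled atoms change. Si6-C9 breaks. Si6-O7 forms. C9-O7 drops to a single bond. The bond from C9 to the ring, the three hydrogens on Si6 and the ring itself stand the same on both sides of the drawing. The two structures are isomers, and neither bears a formal charge. In the product O7 stands between C9 and Si6, with a single bond to each. Si6 has O7 as its new neighbour beside its three hydrogens, and C9 is drawn with two neighbours, O7 and the ring carbon, and with no hydrogen.

The geometries come from B3LYP-D3(BJ)/def2-SVP; the barriers, electronic energies in the gas phase, count from the reactant at its lowest located minimum. -3.6 kcal/mol: by so much this step's barrier moves from B3LYP-D3(BJ)/def2-SVP, 36.5 kcal/mol, to B3LYP-D3(BJ)/def2-TZVP, 32.9 kcal/mol. In its class, 77 steps computed alike, the same change comes to -3.6 kcal/mol in the median and to between -4.1 kcal/mol and -3.2 kcal/mol in eight of ten: this step lies inside that span. For a next step of this class computed alike: add the class's median to the barrier at B3LYP-D3(BJ)/def2-SVP and allow for 0.5 kcal/mol: in eight of ten or more of these steps the sum lay that near the barrier at B3LYP-D3(BJ)/def2-TZVP. On this step itself 36.5 kcal/mol with the median added gives 32.9 kcal/mol, 0.0 kcal/mol from the 32.9 kcal/mol at B3LYP-D3(BJ)/def2-TZVP: within that allowance; taken as it is, the barrier at B3LYP-D3(BJ)/def2-SVP misses that at B3LYP-D3(BJ)/def2-TZVP by 3.6 kcal/mol; this step is itself among the 77 steps counted.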